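Bonds to make and break, by label, for this step: `CC(=O)[C:2]([C:6](C)=[CH2:9])=[N+:1]=[N-:7]>>CC(=O)[C:2]1=[C:6](C)[CH2:9][N:7]=[N:1]1`. As drawn, from left to right, this step is a 1,5-electrocyclisation of a vinyldiazo compound to a 3H-pyrazole. One bond is drawn as new, C9-N7, which forms, and no bond is drawn as broken. In the reactant, C2 is the diazo carbon, with N1 as the inner nitrogen carrying the formal plus and N7 as the outer nitrogen carrying the formal minus. C2 also bears an acetyl group and is joined to C6. C6 carries a methyl group and is double-bonded to C9, a methylene end. In the product, C9-C6 drops to a single bond and C6-C2 rises to a double bond. The carbon-nitrogen double bond at C2 is drawn single there. The product ring has five atoms, C2, C6, C9, N7 and N1, and carries no formal charges. All barriers rest on electronic energies from B3LYP-D3(BJ)/def2-SVP; nothing was optimised in a solvent model: the gas-phase geometries are kept, and the energy in such a model is computed on them as they are; the zero of every barrier is the reactant at its lowest located minimum. In a conductor-like polarizable continuum model of acetonitrile this step's barrier is 25.7 kcal/mol; in the SMD (solvation model based on density) continuum model of acetonitrile it is 25.3 kcal/mol, a shift of -0.4 kcal/mol with the change of model. Looking at all 97 counted steps of this class, the median of the shifts is -0.6 kcal/mol, and -0.7 kcal/mol to -0.3 kcal/mol is the span of eight in ten; this step, itself counted, lies within that span. Should a further step of the class come up, take 0.6 kcal/mol off the value in the conductor-like model of acetonitrile, and the result estimates that step's barrier in the SMD model of acetonitrile; that estimate has a margin of 0.3 kcal/mol, the farthest that the span runs from its median; the margin takes up the spread of the shift: how near a continuum model comes to a real solvent is another matter. With this step's own numbers the rule reads 25.7 kcal/mol less 0.6 kcal/mol, or 25.1 kcal/mol; computed in the SMD model of acetonitrile, the barrier is 25.3 kcal/mol; the gap, 0.2 kcal/mol, lies inside the margin; had nothing been taken off, 0.4 kcal/mol would lie between the two.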